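The reactant `N[CH:4]([NH:8][N:9]=O)[CH3:1]` carries four different things on its central carbon C4: a hydrogen, an amino group, the methyl carbon C1 and the nitrogen N8. N8 bears one hydrogen and is bonded to N9, the nitrogen of a nitroso group. The products are `[H]/[N:8]=[CH:4]/N` and `O=[N:9][CH3:1]`. Setting the two sides next to each other, C4-C1 breaks, N8-N9 breaks, and C1-N9 forms, so the methyl group is found on the nitroso nitrogen in one product. In the other product, C4-N8 rises to a double bond, with the amino group still attached to C4. The four reacting atoms C1, C4, N8 and N9 close a ring of four atoms at the saddle point.

What would one expect from these structures alone? The forecaster reasoned that a saturated carbon bridging two partners in so small a ring should be costly, and it reasoned that an alkyl group would spread its bonding over both partners less easily than a hydrogen atom could. The forecaster argued that the nitroso group should take up the electron density arriving at N9 as the bond to N8 is stretched. The forecaster held that the amino group on C4 would support the developing double bond to N8 with its lone pair. The cleavage of the nitrogen-nitrogen bond was thus expected to receive help from both sides, while the new bond to the methyl carbon was expected to receive no comparable push. From this the forecaster concluded that the breaking bond would be clearly stretched at the saddle point, and that the methyl carbon would still stand at a long distance from its new partner.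

The geometry of the saddle point speaks to the distances: the calculation gives 2.27 Å for C1-N9 and 2.22 Å for C4-C1 and 1.86 Å for N8-N9 at the transition state. For the forming bond, the forecast of 2.25 Å for C1-N9 came out 0.02 Å too short, which counts as a hit. For the breaking nitrogen-nitrogen bond, the forecast of 1.90 Å for N8-N9 came out 0.04 Å too long, which counts as a hit.

Distances of different kinds of bond are awkward to set against each other, and bond orders serve here; by bond order is meant the Wiberg bond order in the IAO basis, by charge the IAO charge, at B3LYP-D3(BJ)/def2-SVP on the data set's geometries. On how far each bond has come: N8-N9 stands at 59% of its change in bond order at the transition state, and C1-N9 stands at 34% of its change in bond order. On which of the two is further along: the blind forecast that N8-N9 would be further along than C1-N9 at the transition state holds: at the transition state, N8-N9 is further along than C1-N9. The third bond of the ring deserves the same question, and the calculation finds that C4-C1 stands at 62% of its change in bond order at the transition state. Set beside the nitrogen-nitrogen bond, at the transition state, C4-C1 and N8-N9 are about equally far along. As to where the saddle point stands between the two sides, on average the three forming and breaking bonds stand at 52% of their change in bond order at the transition state, and this is a central transition state. The methyl carbon, held weakly by both partners, shows a charge of -0.54 e on C1 at the transition state, and the calculation gives a charge of 0.17 e on N9.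

Only now does the question of height arise, and a convention is needed: unless something else is named, an energy here is an electronic energy at B3LYP-D3/TZVP in the gas phase, and a barrier is counted from the reactant as the data set optimised it on its own. The energies are the RGD1 data set's own, at B3LYP-D3/TZVP; the set assigned the saddle point to this reaction with a trained classifier and reports no path followed from it at a DFT level; bond orders and charges are ours, at B3LYP-D3(BJ)/def2-SVP on the data set's geometries. The calculation gives a barrier of 70.3 kcal/mol in electronic energy at B3LYP-D3/TZVP in the gas phase (above the reactant as the data set optimised it on its own). On the height, the blind forecast of 50.0 kcal/mol for the barrier in electronic energy at B3LYP-D3/TZVP in the gas phase (above the reactant as the data set optimised it on its own) came out 20.3 kcal/mol too low. For the comparison of the two sides the calculation gives a reaction energy of 21.0 kcal/mol in electronic energy at B3LYP-D3/TZVP in the gas phase (between the molecules of the two sides, each as the data set optimised it on its own). For the back reaction, in which the two product molecules meet, the calculation gives a reverse barrier of 49.3 kcal/mol in electronic energy at B3LYP-D3/TZVP in the gas phase (above the separate products, each as the data set optimised it on its own).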